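Let us begin with what sits on the reacting atoms, and put the whole step on the board: `c1cscc1[C@]1(C(=O)N(CCOC)C[C:9]#[CH:3])C[C@H]1CN.C1CC(CCC1)[N:6]=[N+:8]=[N-:1]>>C1[C@](c2cscc2)(C(N(CCOC)C[c:9]2[n:1][n:8][n:6]([cH:3]2)C2CCCCC2)=O)[C@@H]1CN`. On the alkyne, C3 is the terminal carbon and carries one hydrogen. Its neighbour C9 carries a methylene group, and that methylene is bonded to the amide nitrogen. The same nitrogen bears a methoxyethyl chain, and the amide carbonyl sits on a three-membered carbon ring that also holds a thiophene ring and an aminomethyl group. On the azide, N6 carries the cyclohexyl ring, N8 is the central nitrogen and N1 is the terminal one. Two bonds form: C3-N6 and C9-N1. This is a cycloaddition of an azide to a terminal alkyne that gives the 1,4-triazole.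

Now, what would one expect from the structures? The forecaster was given the structures, the bonds that change, the method and what was asked, and no number. The forecaster reasoned that the alkyne was essentially unactivated. It reasoned that the methylene would insulate the amide nitrogen and leave only a mild inductive pull. The forecaster expected the barrier to come from the cost of bending the azide and the alkyne. It reasoned that both partners were fairly large. Dispersion contact among their outer portions should lower the barrier somewhat.

The forecaster expected both forming bonds to be long at the transition state, with the step only mildly asynchronous. The forecaster reasoned that the terminal carbon C3 could approach N6 closely. The substituent on C9 should hold its approach to N1 slightly back. The forecaster concluded that C3-N6 should be a little shorter than C9-N1.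

The origin of both energies and geometries is the neural network potential OrbMol v2. The potential was built to copy ωB97M-V with def2-TZVPD. Energies and geometries both carry a correction from a small network taught on similar steps at the potential's target DFT level. Energies are gas-phase electronic energy, counted from the separate molecules.

We turn to the saddle point. The optimised structure has 2.12 Å for C3-N6 and 2.16 Å for C9-N1 at the transition state. The triazole on the right of the board has C3-N6 measuring 1.35 Å at the end of the path and C9-N1 at 1.35 Å at the product end of the path. The blind forecast of 2.14 Å for C3-N6 at the transition state was 0.02 Å too long. The forecast of 2.23 Å for C9-N1 lay 0.07 Å too long.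

Let us read the same picture through the bonds themselves. Charges and Wiberg bond orders come from GFN2-xTB. For the two new bonds the calculation shows a C3-N6 bond order of 0.26 at the transition state and a C9-N1 bond order of 0.26. We also want to see C3-C9, N6-N8 and N8-N1, whose orders go down. In the alkyne unit we find a C3-C9 bond order of 2.58. The azide unit shows an N6-N8 bond order of 1.47 and an N8-N1 bond order of 2.08.

How high is the climb? The computed step has an activation barrier of 16.9 kcal/mol. The blind guess of 17.0 kcal/mol for the barrier was 0.1 kcal/mol too high. The path started from a single initial conformer.

And where does the step land? We close the board with an energy change of -77.1 kcal/mol between the separated, relaxed molecules of the two sides.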